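The groups on and next to the reacting atoms can be read from the reaction as drawn: `[Cl:7][C:6][Cl:4].CC[C:2]#[C:5]C(C)=O>>CC[C:2]1=[C:5](C(C)=O)[C@@:6]1([Cl:7])[Cl:4]`. As drawn, from left to right, this step is an addition of a singlet carbene to an alkyne (a cyclopropene forms). In the carbene `[Cl:7][C:6][Cl:4]`, C6 carries two chlorine atoms, Cl7 and Cl4, and nothing else: it has two bonds as drawn, no hydrogen and no formal charge. In the alkyne `CC[C:2]#[C:5]C(C)=O`, the triple bond runs between C2 and C5, and neither of these carbons bears hydrogen. C2 bears an ethyl group, attached through its methylene carbon. C5 bears an acetyl group, attached through the carbonyl carbon, which also carries the methyl group and the oxygen. The two ends of the alkyne therefore carry different groups, and the alkyne is unsymmetrical: C6 becomes attached to one carbon that bears a saturated chain and to another that bears a carbonyl group. The reacting atoms are C2, C5 and C6. Two bonds form, C6-C2 and C6-C5, and both new bonds end at the carbene carbon. C2-C5 drops to a double bond. The chlorine atoms remain on C6 as drawn, and no bond breaks. The ethyl and acetyl groups are drawn unchanged on the two sides of the reaction, and the carbon-oxygen double bond remains as it is. In the product `CCC1=C(C(C)=O)C1(Cl)Cl`, a three-membered carbon ring is new; its ring carbon with the two chlorines has four single bonds, and the ethyl and acetyl groups stand on the two doubly bonded ring carbons. Geometries from B3LYP-D3(BJ)/def2-SVP; on them electronic energies in the gas phase, barriers from the complex of the two partners. At M06-2X/def2-TZVP the saddle point lies 1.0 kcal/mol below the separated molecules and above the complex to which they first bind, 4.8 kcal/mol below them: the barriers here count from that complex. The barrier of this step: 3.8 kcal/mol at M06-2X/def2-TZVP; 4.2 kcal/mol at ωB97M-V/def2-TZVP; the move, +0.4 kcal/mol. Its class, 111 steps computed alike, has a median of +0.9 kcal/mol for that change, with eight of ten from +0.4 kcal/mol to +1.6 kcal/mol: this step lies at the lower edge of that span. What to allow for on a next step of this class computed alike: 0.7 kcal/mol around the barrier at M06-2X/def2-TZVP with the class's median added, as in eight of ten or more of these steps. For this step too the sum came within the allowance: 4.7 kcal/mol, 0.5 kcal/mol from its barrier at ωB97M-V/def2-TZVP; without the median added the miss is 0.4 kcal/mol; this step is itself among the 111 steps counted.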